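Question: how high is the barrier of the step below, and what does that barrier read in each kind of energy and at each level of theory?

Answer: in the reactant `CC[C:3](=[O:7])[CH-:9][N+:4]#[C:8]C1CCCC1`, C3 carries an ethyl group and the carbonyl oxygen O7, and its remaining neighbour is C9, the carbon with the formal negative charge. C9 is bonded to N4, which bears the formal positive charge and a triple bond to C8, and C8 carries the cyclopentyl group. The reaction as drawn is `CC[C:3](=[O:7])[CH-:9][N+:4]#[C:8]C1CCCC1>>CC[c:3]1[o:7][c:8](C2CCCC2)[n:4][cH:9]1`. The product holds a five-membered ring. C8-O7 is the new bond, C3-O7 drops to a single bond, N4-C8 drops from a triple to a double bond, and C9-C3 gains double-bond character. As drawn, from left to right, this step is a ring closure of a C-acyl nitrile ylide to an oxazole.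

How high is the saddle point on the way to this ring? How far does its height move with the kind of energy, and how far with the level?

The setting, unless another is named: electronic energy, ωB97M-V/def2-TZVP//B3LYP-D3(BJ)/def2-SVP, the gas phase, with a barrier measured from the reactant at its lowest located minimum. In these terms the ring closure has a barrier of 0.8 kcal/mol above the reactant at its lowest located minimum, in electronic energy at ωB97M-V/def2-TZVP//B3LYP-D3(BJ)/def2-SVP in the gas phase.

Now the kinds of energy, one after the other. With zero-point energy the step has a barrier of 0.7 kcal/mol above the reactant at its lowest located minimum, in electronic energy with zero-point energy at ωB97M-V/def2-TZVP//B3LYP-D3(BJ)/def2-SVP in the gas phase. Next comes a barrier of 0.1 kcal/mol above the reactant at its lowest located minimum, in enthalpy at ωB97M-V/def2-TZVP//B3LYP-D3(BJ)/def2-SVP in the gas phase. Seen from the level of the geometry, the barrier, counted from the reactant at its lowest located minimum, moves by 0.7 kcal/mol when enthalpy takes the place of electronic energy at B3LYP-D3(BJ)/def2-SVP in the gas phase: the two values count as about the same.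

The free energy of activation is the Gibbs free energy of the saddle point minus that of the reactant, at a given temperature and standard state. The harmonic treatment gives a barrier of 1.9 kcal/mol above the reactant at its lowest located minimum, in free energy (harmonic, 1 atm) at ωB97M-V/def2-TZVP//B3LYP-D3(BJ)/def2-SVP in the gas phase. Changing the standard state gives a barrier of 1.9 kcal/mol above the reactant at its lowest located minimum, in free energy (harmonic, 1 M) at ωB97M-V/def2-TZVP//B3LYP-D3(BJ)/def2-SVP in the gas phase. From the level of the geometry, the barrier, counted from the reactant at its lowest located minimum, rises by 1.1 kcal/mol when free energy (harmonic, 1 atm) takes the place of electronic energy at B3LYP-D3(BJ)/def2-SVP in the gas phase. Treating the low modes after Grimme gives a barrier of 1.5 kcal/mol above the reactant at its lowest located minimum, in free energy (low modes after Grimme, 1 atm) at ωB97M-V/def2-TZVP//B3LYP-D3(BJ)/def2-SVP in the gas phase. The other standard state then gives a barrier of 1.5 kcal/mol above the reactant at its lowest located minimum, in free energy (low modes after Grimme, 1 M) at ωB97M-V/def2-TZVP//B3LYP-D3(BJ)/def2-SVP in the gas phase.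

What happens when the geometries stay and the level changes? Level after level on the same structures (the saddle point and the minima on both sides, from B3LYP-D3(BJ)/def2-SVP), the barrier in electronic energy above the reactant at its lowest located minimum in the gas phase reads 2.2 kcal/mol at B3LYP-D3(BJ)/def2-SVP, 2.1 kcal/mol at M06-2X/def2-TZVP, 1.9 kcal/mol at ωB97X-D/def2-TZVP and 0.8 kcal/mol at ωB97M-V/def2-TZVP. Against the level of the geometry, in electronic energy in the gas phase, the change from B3LYP-D3(BJ)/def2-SVP to M06-2X/def2-TZVP//B3LYP-D3(BJ)/def2-SVP moves the barrier, counted from the reactant at its lowest located minimum, by 0.1 kcal/mol: the two values count as about the same. Likewise, in electronic energy in the gas phase, the change from B3LYP-D3(BJ)/def2-SVP to ωB97X-D/def2-TZVP//B3LYP-D3(BJ)/def2-SVP moves the barrier, counted from the reactant at its lowest located minimum, by 0.3 kcal/mol: the two values count as about the same.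

Where does the step lead? The step has a reaction energy that comes to -37.1 kcal/mol between the minima at the two ends of the path, in electronic energy at B3LYP-D3(BJ)/def2-SVP in the gas phase. The same step shows a reaction energy that comes to -45.7 kcal/mol between the minima at the two ends of the path, in electronic energy at ωB97M-V/def2-TZVP//B3LYP-D3(BJ)/def2-SVP in the gas phase.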